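The forecaster thought of the sulfur lone pair on seeing `C[S:8]Cc1ccccc1Cl.COC(=O)[CH2:2][Br:3]>>COC(=O)[CH2:2][S@@+:8](C)Cc1ccccc1Cl.[Br-:3]`. As drawn, from left to right, this step is a bimolecular alkylation of a sulfide by an alkyl halide to a sulfonium salt. Partner A is `C[S:8]Cc1ccccc1Cl`, which bears S8, and partner B is `COC(=O)[CH2:2][Br:3]`, which bears C2 and Br3. What does the drawing itself offer? S8 carries a methyl group and a methylene group, and that methylene leads to a benzene ring with a chlorine on the neighbouring ring carbon. C2 stands between the carbonyl carbon of the ester group and Br3. The drawn product has three carbon neighbours on S8 and a formal positive charge there, and Br3 has left as bromide. S8-C2 forms and C2-Br3 breaks, so the two bonds in question are named by the drawing alone.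

The forecaster judged the lone pair a moderately strong nucleophile. The forecaster assumed that the groups on S8 would deplete it only slightly. The forecaster reasoned that the ester carbonyl beside C2 would ease the attack, and it thought that bromide would leave readily. The forecaster expected a polar medium to stabilise the separating charge. The forecaster inferred a single figure for the barrier from these points. The forecaster expected one shared value for S8-C2 and C2-Br3 at the transition state, and it pictured that state as central with balanced bond orders.

Three things now need checking: the length of each bond, the place of the saddle point on the path and the height of the climb. Is there one saddle point between the two sides at all? The optimised structure has a single imaginary frequency of 395i cm-1. Along the path the bonds change in one stage. What moves in that mode? Of the stretching of the two forming and breaking bonds in the imaginary mode, S8-C2 makes up 53%, and of the stretching of the two forming and breaking bonds in the imaginary mode, C2-Br3 makes up 47%. And what geometry does the attack take at C2? The saddle point shows an angle S8-C2-Br3 of 173° at the transition state.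

To judge any length at that point, one needs a reference at each end of the path. Those references are a C2-Br3 distance of 1.98 Å at the reactant end of the path and an S8-C2 distance of 1.82 Å at the product end of the path. For the forming bond, the computed structure has an S8-C2 distance of 2.44 Å at the transition state. The forecast of 2.45 Å for S8-C2 was 0.01 Å too long, which counts as a hit. On the breaking bond, the saddle point has a C2-Br3 distance of 2.51 Å. The forecast of 2.45 Å for C2-Br3 was 0.06 Å too short, which counts as a hit.

Lengths alone leave open how far each bond has travelled, and a measure of bonding is needed. By bond order is meant the Wiberg bond order in the IAO basis, by charge the IAO charge, at B3LYP-D3(BJ)/ma-def2-SVP (with p functions on hydrogen). The saddle point has S8-C2 with a bond order of 0.40 at the transition state and C2-Br3 with a bond order of 0.43. Set against the two ends of the path, S8-C2 has made 41% of its change in bond order, and C2-Br3 has made 55% of its change in bond order. The two forming and breaking bonds have made 48% of their change in bond order on average. On the position of the saddle point along the path, the blind forecast that the transition state would be central holds: the transition state is central.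

How much charge has crossed between the partners by then? Partner A has given up 0.41 e of charge at the transition state, and partner B has taken up 0.41 e of charge at the transition state. Where does it arrive? The path takes the leaving atom from -0.08 e on Br3 at the reactant end of the path to -0.57 e on Br3 at the transition state. It takes the attacking atom from 0.06 e on S8 at the reactant end of the path to 0.33 e on S8 at the transition state.

Only now does the price matter. For the energies that come, barriers are counted from the separated molecules; unless something else is named they are given in electronic energy, in a conductor-like polarizable continuum model of acetonitrile, at ωB97M-V/def2-TZVP//B3LYP-D3(BJ)/ma-def2-SVP (with p functions on hydrogen); the geometries were optimised in that medium too. How do the two ends of the path compare? The step comes with a -5.7 kcal/mol reaction energy in electronic energy between the separate, relaxed molecules of the two sides at ωB97M-V/def2-TZVP//B3LYP-D3(BJ)/ma-def2-SVP (with p functions on hydrogen) in a conductor-like polarizable continuum model of acetonitrile. Where is the energy spent on the way to the saddle point? The electronic distortion energy of partner B at B3LYP-D3(BJ)/ma-def2-SVP (with p functions on hydrogen) in a conductor-like polarizable continuum model of acetonitrile, 24.4 kcal/mol, is larger than that of partner A, 1.0 kcal/mol. Against that stands an electronic interaction energy of -18.1 kcal/mol between the two distorted partners at the transition state at B3LYP-D3(BJ)/ma-def2-SVP (with p functions on hydrogen) in a conductor-like polarizable continuum model of acetonitrile. Next comes a 7.2 kcal/mol barrier in electronic energy above the separated molecules at B3LYP-D3(BJ)/ma-def2-SVP (with p functions on hydrogen) in a conductor-like polarizable continuum model of acetonitrile. One barrier remains to be named. The calculation ends at a 15.9 kcal/mol barrier in electronic energy above the separated molecules at ωB97M-V/def2-TZVP//B3LYP-D3(BJ)/ma-def2-SVP (with p functions on hydrogen) in a conductor-like polarizable continuum model of acetonitrile. The blind forecast of 17.0 kcal/mol for the barrier in electronic energy above the separated molecules at ωB97M-V/def2-TZVP//B3LYP-D3(BJ)/ma-def2-SVP (with p functions on hydrogen) in a conductor-like polarizable continuum model of acetonitrile was 1.1 kcal/mol too high, which counts as a hit.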